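`C[SiH:3](C)[O:4]/[CH:1]=[CH:7]\[CH:2]=[N:6]\c1ccccc1Cl`

Two groups stand at the ends of the reacting chain: a dimethylsilyl group on O4, whose silicon Si3 bears two methyl groups and one hydrogen, and an ortho-chlorophenyl group on the imine nitrogen N6. The reaction as drawn is `C[SiH:3](C)[O:4]/[CH:1]=[CH:7]\[CH:2]=[N:6]\c1ccccc1Cl>>C[SiH:3](C)[N:6](c1ccccc1Cl)/[CH:2]=[CH:7]\[CH:1]=[O:4]`. The step drawn here, read from left to right, is a 1,5-shift of a silyl group from oxygen to nitrogen.

The reactant `C[SiH:3](C)[O:4]/[CH:1]=[CH:7]\[CH:2]=[N:6]\c1ccccc1Cl` is an open-chain imine. Five atoms make up its reacting chain: O4, C1, C7, C2 and N6. O4 has Si3 on one side and C1 on the other. C1 carries one hydrogen and a double bond to C7. C7 carries one hydrogen and a single bond to C2. C2 carries one hydrogen and a double bond to N6. The chlorine stands on the ring carbon next to the one bonded to N6, and the aryl ring takes no part in the bond changes as drawn.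

At silicon, one bond is exchanged for another: the N6-Si3 bond forms and the O4-Si3 bond breaks. Si3 keeps its two methyl groups and its hydrogen. Along the chain, double and single bonds trade places. The C1-O4 bond rises to a double bond, and the C2-C7 bond rises to a double bond. The C7-C1 bond drops to a single bond, and the N6-C2 bond drops to a single bond.

The product `C[SiH:3](C)[N:6](/[CH:2]=[CH:7]\[CH:1]=[O:4])c1ccccc1Cl` is an aldehyde at C1, and its nitrogen N6 now bears the silyl group, the aryl group and C2.

Counted from the reactant at its lowest located minimum: electronic energies, gas phase, geometries from B3LYP-D3(BJ)/def2-SVP throughout. At B3LYP-D3(BJ)/def2-SVP this step's barrier is 5.9 kcal/mol, at ωB97M-V/def2-TZVP 5.0 kcal/mol: a move by -0.9 kcal/mol. Eight of ten of the 45 steps of its class computed alike show a move between -0.7 kcal/mol and +1.3 kcal/mol, with a median of 0.0 kcal/mol: this step lies under the lower end of that span. Between B3LYP-D3(BJ)/def2-SVP and ωB97M-V/def2-TZVP the class's median move is small, 0.0 kcal/mol: on a next step of this class computed alike it is the allowance that counts: 1.3 kcal/mol around the barrier at B3LYP-D3(BJ)/def2-SVP with the median added, as in eight of ten or more of these steps. Tried on this step: 5.9 kcal/mol expected, 5.0 kcal/mol found at ωB97M-V/def2-TZVP: off by 0.9 kcal/mol, inside the allowance; that allowance is the span's longer side: a step can lie beyond the nearer end of the span and within the allowance; taken as it is, the barrier at B3LYP-D3(BJ)/def2-SVP misses that at ωB97M-V/def2-TZVP by 0.9 kcal/mol; the 45 steps counted do not include this step.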